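`O=C1C=C2CCCC[C@@H]2[C:5](=[O:8])CC1.[MnH:1]<-1<-2(<-[C-]#[O+])(<-[NH:6](CC[P:7]2(C(C)C)C(C)C)CC[P:3]1(C(C)C)C(C)C)<-[C-]#[O+]`

The organic partner is a ketone built from a six-membered ring fused to a seven-membered ring, and it is bonded to nothing on the metal. Its carbonyl carbon C5, double-bonded to O8, lies in the seven-membered ring, which also carries the enone. You asked, "What does it cost for the hydrogen on manganese to move to C5?" Here is the step: `O=C1C=C2CCCC[C@@H]2[C:5](=[O:8])CC1.[MnH:1]<-1<-2(<-[C-]#[O+])(<-[NH:6](CC[P:7]2(C(C)C)C(C)C)CC[P:3]1(C(C)C)C(C)C)<-[C-]#[O+]>>[Mn+:1]<-1<-2(<-[C-]#[O+])(<-[P:3](C(C)C)(C(C)C)CC[NH:6]2CC[P:7]1(C(C)C)C(C)C)<-[C-]#[O+].O=C1C=C2CCCC[C@@H]2[C@@H:5]([O-:8])CC1`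

The change drawn is a hydride transfer from manganese to a carbonyl carbon, which gives an ion pair. The two drawn molecules form one complex at the start. As the drawing has it, C5-H1 forms, and Mn1-H1 breaks. In the starting complex Mn1 carries two carbon monoxide ligands and an amine pincer with two diisopropylphosphino arms. The same metal carries H1, and N6 of the pincer carries H6. The geometries and energies come from OrbMol v2, which is a neural network potential. The complex was taken as a singlet throughout.

The forecaster was given the drawing, the kind of step, the method and a note on the starting form, but no number. The forecaster judged the metal electron rich, with the phosphine arms and the amine donor pushing density onto it and the carbon monoxide ligands, one probably opposite H1, weakening the bond to H1. It reasoned that H6 sat beside H1 and could reach O8, and it expected an outer-sphere transfer with a hydrogen bond growing as charge built on O8. It judged C5 the more electrophilic carbonyl carbon, though somewhat hindered by the ring fusion, and it found nothing to spread the new alkoxide charge apart from a weak inductive pull from the distant enone. It reasoned that pulling charge apart cost energy with nothing around the ions, but that their strong attraction and the hydrogen bond from H6 to O8 won back most of that cost. With an open site left on the cation, it expected a somewhat uphill step. It therefore placed the saddle point somewhat late and expected a modest barrier, given the hydridic donor and the help from the hydrogen bond. It also expected the bond from Mn1 to H1 to stretch well beyond its resting length, with the new bond from C5 to H1 already well formed.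

Now for the calculation. No bond lengths are given for the start and the end, as too few were checked. At the saddle point C5-H1 reads 1.67 Å. For C5-H1 in the transition structure the guess stood at 1.55 Å, 0.12 Å too short. Mn1-H1 is 1.74 Å at the transition state. The guess for Mn1-H1 in the transition structure, 1.82 Å, ended up 0.08 Å too long. The angle Mn1-H1-C5 is 143° in the transition state. At the saddle point O8···H6 measures 1.87 Å, and at the transition state N6-H6 comes to 1.03 Å. O8-C5 is 1.25 Å at the saddle. Mn1-N6 reads 2.14 Å in the transition structure. At the transition state Mn1-P3 comes to 2.28 Å, and at the transition state Mn1-P7 stands at 2.33 Å.

After the step the drawing shows a manganese cation beside an alkoxide at C5. The drawing omits it, but at the end H1 is still held by Mn1 as well. At the end H6 is still on N6 and holds O8, and the two ions lie together as a pair.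

OrbMol v2 was fitted to ωB97M-V/def2-TZVPD; a small network taught at that level on like steps corrected its electronic energies. Zero-point energy is missing from the electronic energies, while a hydrogen moves in this step. The measure is gas-phase electronic energy, from the starting minimum. To answer your question, this step has a barrier that comes to 10.4 kcal/mol. A single conformer and arrangement of the partners was followed, and a lower one is not ruled out. The guess for the barrier, 14.0 kcal/mol, proved 3.6 kcal/mol too high. Counted from the start, the final form is 4.9 kcal/mol higher. For end minus start the forecast stood at 8.0 kcal/mol, 3.1 kcal/mol too high. The earlier and later steps of the cycle were not computed.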